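How high is the barrier of the step `C[CH:6](C)[S:8][S@@:2](c1cccnc1)=[O:5]>>C[C:6](C)=[S:8].c1cncc([S:2][OH:5])c1`, and what does its transition state look like?

The forecaster pictured H6 passing from C6 to O5 in one motion with the cleavage of S8-S2. The step drawn here, read from left to right, is a syn elimination of a thiosulfinate over five centres, giving a thiocarbonyl compound and a sulfenic acid. The drawing shows what has to happen. C6 carries two methyl groups and H6, and it is bound to S8. S8 is bound to S2, and S2 bears O5 and the pyridyl ring. On the product side, the former H6 sits on O5, S2 has lost S8, S2-O5 drops to a single bond, and C6-S8 rises to a double bond.

The forecaster reasoned that the sulfur-sulfur bond was long and weak, so its rupture should cost comparatively little. The two methyl groups should help the new double bond and should loosen H6-C6 somewhat. The forecaster argued that the thiocarbonyl product would be a poor acceptor of a pi bond and that the sulfenic acid would be a modest fragment. It concluded that the step should be somewhat endothermic. The pyridyl ring was thought to pull electron density toward S2, which would help S8-S2 to break but would slightly resist the pickup of H6 at O5. The hydrogen should also travel on a bent line, since the angle at H6 could not be linear, and that should cost energy. The forecaster weighed the weak bond against these costs and settled on one figure for the barrier. It expected H6-C6 to be well stretched and H6-O5 to be substantially formed at the transition state. It judged that the transition state should be central.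

Now for the calculation itself. For the energies, unless something else is named, barriers are counted from the reactant at its lowest located minimum and given in electronic energy, in the gas phase, at ωB97M-V/def2-TZVP//B3LYP-D3(BJ)/def2-SVP. The calculation gives a barrier of 29.7 kcal/mol in electronic energy above the reactant at its lowest located minimum at ωB97M-V/def2-TZVP//B3LYP-D3(BJ)/def2-SVP in the gas phase. The blind forecast of 30.0 kcal/mol for the barrier in electronic energy above the reactant at its lowest located minimum at ωB97M-V/def2-TZVP//B3LYP-D3(BJ)/def2-SVP in the gas phase turned out 0.3 kcal/mol too high, which counts as a hit.

The saddle point on this path has a single imaginary frequency of 1255i cm-1. Of the stretching of the three forming and breaking bonds in the imaginary mode, H6-C6 makes up 51%. Of the stretching of the three forming and breaking bonds in the imaginary mode, H6-O5 makes up 49%, and of the stretching of the three forming and breaking bonds in the imaginary mode, S8-S2 makes up 0%. The optimised structure has an angle H6-C6-S8-S2 of -3° at the transition state.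

Next come the distances around the moving hydrogen. The bond that H6 leaves runs from H6-C6 at 1.10 Å at the reactant end of the path to H6-C6 at 1.34 Å at the transition state. The forecast of 1.40 Å for H6-C6 turned out 0.06 Å too long, which counts as a hit. The bond that H6 enters has two values to compare: H6-O5 at 0.99 Å at the product end of the path and H6-O5 at 1.25 Å at the transition state. The forecast of 1.25 Å for H6-O5 turned out exactly right, which counts as a hit. The third bond, on the sulfur side, runs from S8-S2 at 2.20 Å at the reactant end of the path to S8-S2 at 2.63 Å at the transition state.

What remains is how far each bond has come. For this question, the bond orders are of Wiberg's kind, in the IAO basis and the charges are IAO charges, at B3LYP-D3(BJ)/def2-SVP. The saddle point carries an H6-O5 bond order of 0.43 at the transition state, an H6-C6 bond order of 0.44 and an S8-S2 bond order of 0.37. Beside them stands a C6-S8 bond order of 1.33. H6-O5 stands at 53% of its change in bond order, H6-C6 stands at 51% of its change in bond order, and S8-S2 stands at 52% of its change in bond order. H6-O5, H6-C6 and S8-S2 are about equally far along at the transition state. The three forming and breaking bonds have made 52% of their change in bond order on average at the transition state. The blind forecast that the transition state would be central holds: the saddle point is central.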